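What becomes of the atoms when methyl diazoacetate meets cyclopentanethione, and what does the calculation make of the barrier?

Let us read the groups off the drawing: `COC(=O)[CH:5]=[N+:1]=[N-:4].C1CC[C:7](=[S:6])C1>>COC(=O)[C@H:5]1[N:1]=[N:4][C:7]2(CCCC2)[S:6]1`. The step drawn here, read from left to right, is a 1,3-dipolar cycloaddition of a diazo compound to a thiocarbonyl group.

The first molecule, `COC(=O)[CH:5]=[N+:1]=[N-:4]`, is a methyl ester whose carbonyl carbon is attached directly to C5. Besides that ester group, C5 bears one hydrogen, and it is joined by a double bond to N1. N1 carries a formal positive charge and is joined by another double bond to N4, the end of the chain, which carries a formal negative charge. The second molecule, `[S:6]=[C:7]1CCCC1`, is a ring of five carbon atoms, one of which is C7. C7 is joined by a double bond to S6, and its other two bonds go to methylene groups of the ring. S6 bears nothing else.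

Two bonds form. C5-S6 joins the carbon that bears the ester group to the sulfur, and N4-C7 joins the end nitrogen to the thione carbon. C5-N1 drops to a single bond, and S6-C7 drops to a single bond. N1-N4 is drawn as a double bond on both sides of the arrow, and the product `COC(=O)[C@H:5]1[N:1]=[N:4][C:7]2(CCCC2)[S:6]1` carries no formal charges. Its new ring has five atoms: S6 stands between C5 and C7, and N1 and N4 complete the ring. C5 now bears its hydrogen, the ester group, S6 and N1, and it is drawn as a stereocentre. C7 now bears S6 and N4 and is the spiro atom shared with the carbon ring.

Geometries from B3LYP-D3(BJ)/def2-SVP; on them electronic energies in the gas phase, barriers from the separated molecules. The barrier of this step: 15.6 kcal/mol at B3LYP/def2-SVP; 7.1 kcal/mol at B3LYP-D3(BJ)/def2-SVP; the move, -8.5 kcal/mol. The class's own record, 30 steps computed alike: a median move of -7.7 kcal/mol, eight of ten from -9.2 kcal/mol to -6.3 kcal/mol: this step lies inside that span. What to allow for on a next step of this class computed alike: 1.5 kcal/mol around the barrier at B3LYP/def2-SVP with the class's median added, as in eight of ten or more of these steps. For this step too the sum came within the allowance: 7.9 kcal/mol, 0.8 kcal/mol from its barrier at B3LYP-D3(BJ)/def2-SVP; without the median added the miss is 8.5 kcal/mol; this step is itself among the 30 steps counted.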